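The reaction as drawn is `CC[CH:4]=[C:5]=O.CO[CH:9]=[C:1]=O>>CC[C@@H:4]1[C:5](=O)[C@@H:9](OC)[C:1]1=O`. As drawn, from left to right, this step is a [2+2] cycloaddition of two ketenes to a cyclobutane-1,3-dione.

Two new bonds are needed: C4-C1 forms, and C5-C9 forms. C4-C5 drops to a single bond, and C9-C1 drops to a single bond. Those two carbon-carbon double bonds are gone on the product side.

The left side holds two ketenes. `CC[CH:4]=[C:5]=O` is ethylketene: C4 carries an ethyl group and a hydrogen and is double-bonded to C5, which carries a doubly bonded oxygen. `CO[CH:9]=[C:1]=O` is methoxyketene: C9 carries a methoxy group and a hydrogen and is double-bonded to C1, which also carries a doubly bonded oxygen.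

The right side holds a single molecule, `CC[C@H:4]1[C:1](=O)[C@H:9](OC)[C:5]1=O`, built on a four-membered carbon ring. The ring runs from C4 to C5, on to C9, on to C1 and back to C4. C5 and C1 face each other across the ring as its two carbonyl carbons. C4 and C9 face each other across it as well. The ethyl group stands on C4 and the methoxy group on C9, each beside one hydrogen, and the drawing fixes the configuration at both carbons.

The comparison is of electronic energies in the gas phase; a reaction energy is the difference between the separate, relaxed molecules of the two sides; the two levels differ in how the energy is computed, not in the structures: the geometries are those of B3LYP-D3(BJ)/def2-SVP. For this step the calculation gives a reaction energy of -28.9 kcal/mol at B3LYP/def2-SVP and of -35.1 kcal/mol at B3LYP-D3(BJ)/def2-SVP; the shift is -6.2 kcal/mol. Over 52 counted steps of this class, the shift has a median of -7.3 kcal/mol, eight of ten from -7.9 kcal/mol to -5.2 kcal/mol; this step, not one of those counted, lies inside that span. With a further step of this class in hand, take 7.3 kcal/mol off the value at B3LYP/def2-SVP, and the result estimates that step's reaction energy at B3LYP-D3(BJ)/def2-SVP; 2.1 kcal/mol is the margin, that span's farthest reach from its median; such a margin covers the move from one level to the other and says nothing of the error left at the second. Worked on this step, -28.9 kcal/mol less 7.3 kcal/mol makes -36.2 kcal/mol; the value computed at B3LYP-D3(BJ)/def2-SVP is -35.1 kcal/mol, a gap of 1.1 kcal/mol, inside the margin.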